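Bonds to track in `NC(c1[c:4](c(=O)c(c[nH]1)C(=O)NCc1ccc(F)cc1)[O-:5])=O.C([CH2:1][Br:6])=C>>[c:4]1(c(=O)c(c[nH]c1C(N)=O)C(=O)NCc1ccc(cc1)F)[O:5][CH2:1]C=C.[Br-:6]`: O5-C1 forms and C1-Br6 breaks. The step is a halide displacement at carbon by an aryloxide.

Reading the structures: the substrate is a six-membered ring with one ring nitrogen bearing hydrogen, a ring carbonyl and two amide side groups. C4 is the ring carbon between the ring carbonyl carbon and the carbon that bears the primary amide, and O5 hangs on C4. C1 is the methylene carbon of the allyl bromide, bonded to Br6 and to the vinyl group. In the reactants the formal negative charge stands on O5; in the products it stands on Br6, and O5 is bonded to both C4 and C1.

Now the questions for later me. How high is the barrier of this step? Which kind of energy is that number in, and from which zero is it counted? How far do the answers move when those two choices change?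

Convention for these notes: gas-phase electronic energy is meant, measured from the separated molecules, save where noted. The source of energies and structures is OrbMol v2, a neural network potential. In that setting the step has a 5.8 kcal/mol barrier, in electronic energy, above the separated molecules. One initial conformer stands behind the barrier.

Next, the kind of energy. Reminder on the low modes after Grimme: each vibration's entropy lies between that of a harmonic oscillator and that of a free rotor, the softer the vibration the closer to the rotor, and zero-point energy and enthalpy stay harmonic. The same saddle point in this kind of energy has a 19.5 kcal/mol barrier, in free energy (low modes after Grimme, 1 atm and 298 K), above the separated molecules. Put as a shift, the barrier counted from the isolated molecules goes up by 13.7 kcal/mol once free energy replaces electronic energy.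

Next, the zero. Two partners offer two of them. In electronic energy once more, this step has a 17.2 kcal/mol barrier, in electronic energy, above the complex of the two partners. Put as a gap between the zeros, the electronic barrier is 11.4 kcal/mol higher from the partners' complex than from the separate molecules. Keeping this zero and going over to free energy once more, this step has an 18.1 kcal/mol barrier, in free energy, above the complex of the two partners. The potential was built to copy ωB97M-V/def2-TZVPD.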